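The ring of five reacting atoms at the transition state of `C/[N:7]=[N+:1](/C)[O-:4].C[C:6]#[CH:5]>>C[N:7]1[N:1](C)[O:4][C:6](C)=[CH:5]1` runs N7, N1, O4, C6, C5 and back to N7. Three of these atoms come from `C/[N:7]=[N+:1](/C)[O-:4]` and two from `[CH:5]#[C:6]C`. N7 carries one methyl group and a double bond to N1, and N1 carries another methyl group and a single bond to O4. As drawn, N1 bears a formal positive charge and O4 a formal negative charge. N1 thus stands at the centre of a chain of three atoms, with N7 and O4 as its ends. The triple bond joins C5 and C6: C5 is the terminal carbon and carries one hydrogen, and C6 carries a further methyl group. The ends of the chain are the atoms that meet the ends of the triple bond: N7 meets the terminal carbon C5, and O4 meets the methyl-bearing carbon C6. N7-C5 forms and O4-C6 forms in the same step, so two new bonds link the two molecules. The product, `C[C:6]1=[CH:5][N:7](C)[N:1](C)[O:4]1`, holds every atom of both reactants and has a ring of five atoms: two nitrogens, one oxygen and two carbons. N7-N1 drops to a single bond, so that each ring nitrogen carries a methyl group and two ring neighbours. C5-C6 drops to a double bond, the one double bond of the ring, with the hydrogen still on C5 and the methyl group still on C6. O4 now has two single bonds, to N1 and to C6, and the drawn product bears no formal charge on any atom. N1-O4 is drawn as a single bond on both sides of the arrow.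

Each number in a solvent rests on single points at the gas-phase geometries, in electronic energy at B3LYP-D3(BJ)/def2-SVP, and is set against the gas phase; the barrier is counted from the complex of the two partners; up to 0.5 kcal/mol counts as about the same. For this ring closure, the calculation gives a barrier of 29.4 kcal/mol in the gas phase. For acetonitrile, the conductor-like model raises the barrier by 1.6 kcal/mol; SMD raises it by 1.4 kcal/mol. For toluene, the conductor-like model raises the barrier by 0.9 kcal/mol; SMD raises it by 0.5 kcal/mol: the second counts as about the same as in the gas phase. In the conductor-like model the barrier comes out 0.7 kcal/mol higher in acetonitrile than in toluene. Charges are IAO charges. The labelled atoms are the chain atoms N7, N1 and O4 and the triple-bond carbons C5 and C6, and at them N7-C5 and O4-C6 are the new bonds, N7-N1 drops to a single bond and C5-C6 drops to a double bond. The labelled atoms bear 0.26 e less charge, whatever its sign, at the transition state than at the reactant end of the path. Of every 100 steps computed alike whose labelled atoms bear over 0.10 e less charge, signs aside, at the transition state, acetonitrile in the conductor-like model lowers the barrier in 31, leaves it about the same in 37 and raises it in 32: this step is one of the 32 with the higher barrier; in SMD acetonitrile raises this step's barrier.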